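`CC[CH:5]=[N+:9]=[N-:6].c1coc([C:8]#[N:7])n1`

The ring to fix in mind holds five atoms at the saddle point, C5, N9, N6, N7 and C8, and the step it belongs to is `CC[CH:5]=[N+:9]=[N-:6].c1coc([C:8]#[N:7])n1>>CC[C@@H:5]1[N:9]=[N:6][N:7]=[C:8]1c1ncco1`. On the left, C5 is the diazo carbon: it carries one hydrogen and an ethyl group and is double-bonded to N9, which has the positive formal charge. N9 is double-bonded in turn to the end nitrogen N6, which has the negative one. The partner has its cyano group on a five-membered ring that holds one oxygen and one nitrogen; C8 is the cyano carbon and N7 the cyano nitrogen, joined by a triple bond. Reading across to the right, C5-C8 forms and N6-N7 forms. C5-N9 drops to a single bond. C8-N7 is drawn triple on the left and double on the right. The drawn product has a new five-membered ring, with the ring of the partner attached to C8 and the ethyl group on C5.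

The step drawn here, read from left to right, is a 1,3-dipolar cycloaddition of a diazo compound to a cyano group.

The saddle point and the minima on both sides were optimised at B3LYP-D3(BJ)/def2-SVP. Every other level here is a single point on those geometries. How high is the barrier? How far does that number differ from level to level? And how far does the reaction energy differ? Convention for everything below: unless something else is named, barriers are counted from the separated molecules and given in electronic energy, in the gas phase, at B3LYP-D3(BJ)/def2-SVP.

Shifts, then, before any barrier. The first change keeps the basis set of the geometry's level and swaps the functional. In the calculation, from B3LYP-D3(BJ)/def2-SVP to PBE0-D3(BJ)/def2-SVP//B3LYP-D3(BJ)/def2-SVP the barrier, counted from the separated molecules, falls by 1.4 kcal/mol; both barriers are in electronic energy in the gas phase. The next two single points change functional and basis set alike. As computed, from B3LYP-D3(BJ)/def2-SVP to M06-2X/6-311+G(d,p)//B3LYP-D3(BJ)/def2-SVP the barrier, counted from the separated molecules, rises by 2.4 kcal/mol; both barriers are in electronic energy in the gas phase. And for the last of them, from B3LYP-D3(BJ)/def2-SVP to ωB97X-D/def2-TZVP//B3LYP-D3(BJ)/def2-SVP the barrier, counted from the separated molecules, rises by 4.7 kcal/mol; both barriers are in electronic energy in the gas phase.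

Now the barriers, in the same order, starting from the geometry's own level. The calculation has a barrier that comes to 7.4 kcal/mol in electronic energy above the separated molecules at B3LYP-D3(BJ)/def2-SVP in the gas phase. Next comes a barrier that comes to 6.0 kcal/mol in electronic energy above the separated molecules at PBE0-D3(BJ)/def2-SVP//B3LYP-D3(BJ)/def2-SVP in the gas phase. After that stands a barrier that comes to 9.8 kcal/mol in electronic energy above the separated molecules at M06-2X/6-311+G(d,p)//B3LYP-D3(BJ)/def2-SVP in the gas phase. The last single point gives a barrier that comes to 12.1 kcal/mol in electronic energy above the separated molecules at ωB97X-D/def2-TZVP//B3LYP-D3(BJ)/def2-SVP in the gas phase.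

The reaction energies get their own paragraph in these notes, taken in the same order. Computed at the start of the row is a reaction energy of -21.7 kcal/mol in electronic energy between the separate, relaxed molecules of the two sides at B3LYP-D3(BJ)/def2-SVP in the gas phase. Next comes a reaction energy of -30.2 kcal/mol in electronic energy between the separate, relaxed molecules of the two sides at PBE0-D3(BJ)/def2-SVP//B3LYP-D3(BJ)/def2-SVP in the gas phase. Then there is a reaction energy of -22.5 kcal/mol in electronic energy between the separate, relaxed molecules of the two sides at M06-2X/6-311+G(d,p)//B3LYP-D3(BJ)/def2-SVP in the gas phase. The row ends with a reaction energy of -23.6 kcal/mol in electronic energy between the separate, relaxed molecules of the two sides at ωB97X-D/def2-TZVP//B3LYP-D3(BJ)/def2-SVP in the gas phase.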